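On the page the step reads `Cc1ccc(-c2cnc3c([n:1]ccc3)c2)cc1C.[CH3:7][Cl:3]>>c1(C)ccc(cc1C)-c1cc2[n+:1](cccc2nc1)[CH3:7].[Cl-:3]`. N1 is a bare ring nitrogen, bonded to two ring carbons and carrying neither a hydrogen nor a substituent. One of those neighbours is a fusion carbon shared by the two six-membered rings; the other neighbour carries one hydrogen. The ring that holds N1 has no substituent at all. The aryl ring with its two methyl groups stands on the second ring, the one with the other nitrogen. C7 is a plain methyl carbon, with three hydrogens and Cl3 on it.

Comparing the two sides of the drawing, N1-C7 forms and C7-Cl3 breaks. In the product N1 carries a formal positive charge and Cl3 is chloride. The step is a halide displacement at carbon by the ring nitrogen of a pyridine-type ring.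

That leaves some practical questions. How long are these two bonds at the transition state, and what angle do the three atoms make there? Which partner hands over electrons? How high does the barrier lie?

As a yardstick, the computation finds C7-Cl3 of length 1.79 Å at the start of the path and N1-C7 at 1.47 Å at the path's end. The saddle point itself shows lengths of 1.88 Å for N1-C7 and 2.36 Å for C7-Cl3 in the transition structure. The optimised structure has N1-C7-Cl3 at 179° at the saddle point.

A note on terms: GFN2-xTB supplied charges and Wiberg bond orders. How far has each bond changed at the transition state? The structure there has a bond order of 0.46 for N1-C7 at the transition state and a bond order of 0.45 for C7-Cl3.

And the electrons? The substrate has given up charge at the saddle point, and the chloromethane has taken up charge at the saddle point.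

Now for the cost of the step. The energies and structures are those of a neural network potential, OrbMol v2. For this step, the zero is the separated molecules, with gas-phase electronic energy, where nothing else is named. This step has a barrier of 31.6 kcal/mol. The path started from one initial conformer. The potential imitates ωB97M-V with def2-TZVPD.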